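On the left of `C/[CH:2]=[CH:8]/[CH-:5][N+:3]#[C:9]c1ccccc1F>>C[C@@H:2]1[CH:8]=[CH:5][N:3]=[C:9]1c1ccccc1F`, a methyl group and a hydrogen sit on C2, an ortho-fluorophenyl ring sits on C9, and C8 and C5 each carry one hydrogen. As drawn, from left to right, this step is a 1,5-electrocyclisation of a C-vinyl nitrile ylide.

The left-hand molecule is an open chain with no ring apart from the aryl group. C2 is double-bonded to C8, and C8 is joined to C5 by a single bond. C5 carries a formal negative charge, and its neighbour N3 carries a formal positive charge. N3 is triple-bonded to C9. Read along the chain, the five atoms run C2, C8, C5, N3, C9, so C2 and C9 are its two ends. The right-hand molecule is a neutral five-membered ring made of those five atoms. The new bond is C9-C2, and it closes that ring. C8-C2 drops to a single bond. C5-C8 rises to a double bond. N3 and C9 are drawn double-bonded on the right. No pair of bonded atoms on the left comes apart. C2 carries four different partners on the right, namely methyl, hydrogen, C8 and C9, and it is drawn as a stereocentre with one configuration.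

Reaction energies are differences between the reactant and the product, each at its lowest located minimum; the energies are electronic, in the gas phase; the two levels differ in how the energy is computed, not in the structures: the geometries are those of B3LYP-D3(BJ)/def2-SVP. This step's reaction energy reads -40.3 kcal/mol at B3LYP-D3(BJ)/def2-SVP and -49.0 kcal/mol at ωB97M-V/def2-TZVP; that is a shift of -8.7 kcal/mol. Among the 145 steps counted for this class, the same change of level shifts the reaction energy by -8.9 kcal/mol in the median, by -9.8 kcal/mol to -7.4 kcal/mol in eight of ten; among those counted, this step lies inside that span. For a further step in this class, its reaction energy at B3LYP-D3(BJ)/def2-SVP less 8.9 kcal/mol stands for the one at ωB97M-V/def2-TZVP, with a margin of 1.5 kcal/mol, that span's farthest reach from its median; that margin is on the change of level alone. For this step the rule yields -40.3 kcal/mol less 8.9 kcal/mol, that is -49.2 kcal/mol; the value computed at ωB97M-V/def2-TZVP is -49.0 kcal/mol, 0.2 kcal/mol away, inside the margin; taken over unchanged, the value at B3LYP-D3(BJ)/def2-SVP would lie 8.7 kcal/mol from the one at ωB97M-V/def2-TZVP.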